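`O=C[C:7]#[N+:5][S-:6].CC[C:8]#[C:3]C(=O)OC`

Bonds to make: C7-C3 forms and S6-C8 forms, and these are the two new bonds. Nothing breaks as drawn, while C7-N5 and C3-C8, each triple on the reactant side, stay joined and end as bonds of the new ring. The whole change, with labels on the reacting atoms, is `O=C[C:7]#[N+:5][S-:6].CC[C:8]#[C:3]C(=O)OC>>CC[c:8]1[s:6][n:5][c:7](C=O)[c:3]1C(=O)OC`.

One partner is `O=C[C:7]#[N+:5][S-:6]`. Its core is a chain of three atoms, C7, N5 and S6, with a formal positive charge on N5 and a formal negative charge on S6. N5 sits in the middle and is bonded to C7 and S6 alone. S6 is the end of the chain and carries nothing else. C7 is the other end, and it has one substituent, a formyl group, joined to C7 through the formyl carbon.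

The other partner is `CC[C:8]#[C:3]C(=O)OC`, an open chain with no ring and no formal charges. C8 carries an ethyl group. C3 carries a methyl ester, joined through its carbonyl carbon. Neither C8 nor C3 bears a hydrogen.

The product is `CC[c:8]1[s:6][n:5][c:7](C=O)[c:3]1C(=O)OC`, an isothiazole. Walking round its five-membered ring gives S6, N5, C7, C3, C8 and back to S6: one sulfur, one nitrogen and three carbons. The formal charges of the chain are gone as drawn, and S6 and N5 remain neighbours. Every group stays on the atom where it started. The ethyl group ends on C8, next to S6. The formyl group ends on C7, next to N5. The methyl ester ends on C3, between C7 and C8, so the formyl and ester groups stand on adjacent ring carbons. All atoms of both partners are in the product, and nothing is lost.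

For this reaction's class there is a card, counted over 39 reactions that we computed ourselves; as drawn, each is a 1,3-dipolar cycloaddition of a nitrile sulfide to an alkyne, and each has a path that joins its two ends; all of them pair a nitrile sulfide with an internal alkyne, and vary in the group on the nitrile sulfide's carbon and in the group on the beta carbon of the alkynoate. At ωB97M-V/def2-TZVP//B3LYP-D3(BJ)/def2-SVP in the gas phase, all energies are electronic; a barrier counts from the separated molecules. From 2.6 kcal/mol to 9.3 kcal/mol run the middle eight tenths of the card's barriers; the median of all is 5.6 kcal/mol. As an estimate for a member left out, the median of the others has a mean absolute error of 2.5 kcal/mol; for 44% of the members it lies within two kcal/mol. The card's estimate for this reaction, made without it, comes to 5.5 kcal/mol. The barrier from the calculation itself is 6.8 kcal/mol. This barrier lies inside the span in which eight of ten of the card's barriers lie. The estimate missed by 1.3 kcal/mol, too low; that is smaller than the card's mean error of 2.5 kcal/mol. At the saddle point, C7-C3: between 2.30 Å and 2.51 Å in eight of ten of the card's reactions, 2.42 Å by the card's estimate, 2.32 Å in the calculation; S6-C8: between 2.61 Å and 2.88 Å in eight of ten of the card's reactions, 2.70 Å by the card's estimate, 2.87 Å in the calculation. The saddle point is early, judged by how far the bond changes have come.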